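At the saddle point of `CC[C:4](C(=O)OC)=[N+:1]=[N-:7].C[C:6]#[CH:3]>>CC[C@:4]1(C(=O)OC)[N:1]=[N:7][C:6](C)=[CH:3]1`, the reacting atoms form a ring of five atoms: C4, N1, N7, C6 and C3. The step drawn here, read from left to right, is a 1,3-dipolar cycloaddition of a diazo compound to an alkyne.

What does each molecule bring to the step? On the left, C4 carries an ethyl group and the ester group and is double-bonded to N1. N1 bears the positive formal charge and is double-bonded to the end atom N7, which bears the negative one. In the alkyne, C6 carries the methyl group, C3 carries a hydrogen, and a triple bond joins the two. At the saddle point the carbonyl group on C4 is s-trans.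

Which bonds have to change on the way to the right-hand side? Two bonds form: C4-C3 and N7-C6. They close a five-membered ring in the product. C4-N1 drops to a single bond. C3-C6 is drawn triple on the left and double on the right. The formal charges on N1 and N7 are gone on the right, and C4 holds four single bonds there.

At which level was this path located? The saddle point and the minima on both sides were optimised at B3LYP-D3(BJ)/def2-SVP in the gas phase, and each other level here is a single point on those geometries.

What does going to each other level do to the barrier of this saddle point? Energies are given in electronic energy at B3LYP-D3(BJ)/def2-SVP in the gas phase and a barrier is counted from the separated molecules, unless something else is named. Taking the levels one after another, set against B3LYP-D3(BJ)/def2-SVP, B3LYP/6-31G(d)//B3LYP-D3(BJ)/def2-SVP raises the barrier, counted from the separated molecules, by 5.4 kcal/mol; both barriers are in electronic energy in the gas phase. Next, set against B3LYP-D3(BJ)/def2-SVP, B3LYP/def2-SVP//B3LYP-D3(BJ)/def2-SVP raises the barrier, counted from the separated molecules, by 6.8 kcal/mol; both barriers are in electronic energy in the gas phase. Last, set against B3LYP-D3(BJ)/def2-SVP, ωB97X-D/def2-SVP//B3LYP-D3(BJ)/def2-SVP raises the barrier, counted from the separated molecules, by 3.2 kcal/mol; both barriers are in electronic energy in the gas phase.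

How high is the barrier itself at each level? Level by level, the barrier in electronic energy above the separated molecules in the gas phase, always with the saddle point and the minima on both sides as optimised at B3LYP-D3(BJ)/def2-SVP, comes to 14.5 kcal/mol at B3LYP-D3(BJ)/def2-SVP, 19.9 kcal/mol at B3LYP/6-31G(d), 21.3 kcal/mol at B3LYP/def2-SVP and 17.7 kcal/mol at ωB97X-D/def2-SVP.

And what reaction energy belongs to the step from the two molecules on the left to the ring `CC[C@@]1(C(=O)OC)C=C(C)N=N1`? The calculation arrives at a -45.2 kcal/mol reaction energy in electronic energy between the separate, relaxed molecules of the two sides at B3LYP-D3(BJ)/def2-SVP in the gas phase. Next comes a -41.5 kcal/mol reaction energy in electronic energy between the separate, relaxed molecules of the two sides at B3LYP/6-31G(d)//B3LYP-D3(BJ)/def2-SVP in the gas phase. Then comes a -38.0 kcal/mol reaction energy in electronic energy between the separate, relaxed molecules of the two sides at B3LYP/def2-SVP//B3LYP-D3(BJ)/def2-SVP in the gas phase. The remaining value is a -51.6 kcal/mol reaction energy in electronic energy between the separate, relaxed molecules of the two sides at ωB97X-D/def2-SVP//B3LYP-D3(BJ)/def2-SVP in the gas phase.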